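Problem. Consider the step `C[CH:4](C)[CH2:9][N+:1](C)(C)[O-:2]>>C[C:4](C)=[CH2:9].C[N:1](C)[OH:2]`, treated at B3LYP-D3(BJ)/def2-SVP in the gas phase. What is the barrier as electronic energy, counted from the minimum at the reactant end of the path? And what is the length of each forming or breaking bond at the transition state?

Solution. Begin with what the drawing shows. The reactant `C[CH:4](C)[CH2:9][N+:1](C)(C)[O-:2]` carries a negative oxygen O2 on a positive nitrogen N1. In the products the former H4 sits on O2, so H4-O2 forms and H4-C4 breaks. C9-N1 breaks as well, and C4-C9 rises to a double bond. The reacting atoms O2, N1, C9, C4 and H4 make a ring of five.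

How are these atoms arranged at the saddle point? The calculation gives an angle H4-C4-C9-N1 of 0° at the transition state. Is the hydrogen still with carbon or already with oxygen? At this level, at the transition state H4-C4 and H4-O2 are about equally far along. What moves along the reaction coordinate? The calculation finds a single imaginary frequency of 1064i cm-1, and H4-O2 makes up 51% of the motion in the imaginary mode. Where along the path does the saddle point lie? By the bond orders, this is a central transition state.

To sum up, the barrier is 18.3 kcal/mol in electronic energy, counted from the reactant, at B3LYP-D3(BJ)/def2-SVP in the gas phase. At the saddle point H4-O2 is 1.28 Å, H4-C4 is 1.33 Å and C9-N1 is 2.08 Å.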